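`COC(=O)C[C@@:1]1(C(F)(F)F)[CH2:7][C:3](=O)[O:8]1`

Start at C1. This carbon carries four different partners: the trifluoromethyl group, a methylene that leads on to a methyl ester, the ring oxygen O8 and the ring methylene C7. C7 is joined to C3, the carbonyl carbon of the lactone, and C3 is joined to O8, so the chain from C1 through C7 and C3 to O8 closes back on C1. The reactant is built on a four-membered ring. The ester group of the side chain stands outside this ring and is in none of the bonds that change.

The step as drawn is `COC(=O)C[C@@:1]1(C(F)(F)F)[CH2:7][C:3](=O)[O:8]1>>COC(=O)C[C:1](C(F)(F)F)=[CH2:7].O=[C:3]=[O:8]`. As drawn, from left to right, this step is a loss of carbon dioxide from a beta-lactone ([2+2] cycloreversion to an alkene).

What has to change can be read off the drawing. Two bonds break: C7-C3 and C1-O8. C7-C1 rises to a double bond in the alkene, which keeps the trifluoromethyl group and the ester side chain on C1. O8-C3 rises to a double bond in the carbon dioxide, where C3 and O8 depart with the carbonyl oxygen.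

What should happen to the two ring bonds? The forecaster reasoned that C1-O8 would be the weaker and more polarized bond. It argued that this bond should stretch first, since O8 could then build the second carbon-oxygen double bond of the departing carbon dioxide. It thought that C7-C3 would lag and finish breaking later. The forecaster pictured a single transition state with no intermediate, and it reasoned that the path would run in two stages.

Where should the top of the climb lie, and how high should it be? The forecaster argued that the stability of carbon dioxide would make the reaction strongly exothermic, and it concluded that the transition state should sit early. The forecaster reasoned that the path would have to pass through a geometry with two partial bonds. It expected the trifluoromethyl group to raise the barrier by destabilizing cationic character at C1.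

Now to the calculation, and to the place where the atoms stand near the start of the path. Two conventions are needed for that. Unless something else is named, an energy here is an electronic energy at B3LYP-D3(BJ)/def2-SVP in the gas phase, and a barrier is counted from the minimum at the reactant end of the path. The bond orders are of Wiberg's kind, in the IAO basis. The things to look at are the two ring bonds, each with its length and its bond order. In the ring, at 5% of the stretch of the path in which the bonds change the electronic energy at B3LYP-D3(BJ)/def2-SVP in the gas phase is 11.6 kcal/mol above the minimum at the reactant end of the path, with C7-C3 at 1.52 Å (bond order 0.93), C1-O8 at 1.69 Å (0.80).

The next place to look at is the top of the climb, the saddle point between the two ends of the path. How far along does it stand? The transition state lies at 57% of the stretch of the path in which the bonds change.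

How high is it? The calculation gives a 41.3 kcal/mol barrier in electronic energy above the minimum at the reactant end of the path at B3LYP-D3(BJ)/def2-SVP in the gas phase. Beside it stands a 46.9 kcal/mol barrier in electronic energy above the minimum at the reactant end of the path at ωB97M-V/def2-TZVP//B3LYP-D3(BJ)/def2-SVP in the gas phase. On the height, the blind forecast of 40.0 kcal/mol for the barrier in electronic energy above the minimum at the reactant end of the path at B3LYP-D3(BJ)/def2-SVP in the gas phase came out 1.3 kcal/mol too low, which counts as a hit.

Do the two ring bonds change together or one after the other? Each of them can be given its own mark on the stretch of the path. C1-O8 is half changed at 42% of the stretch of the path in which the bonds change, and C7-C3 is half changed at 60% of that stretch. C1-O8 is further along than C7-C3 at the transition state. Concerning their sequence, the blind forecast that C1-O8 would change before C7-C3 along the path has the numbers leaning its way: they put C1-O8 ahead, though not by enough on every measure for a firm call.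

How many stages does the path have? The forecast that the path would run in two stages does not hold: the path runs in one stage.

And where does the saddle point sit between reactant and products, once the bonds themselves are the measure? As for its position, the forecast that the transition state would be early does not hold: judged by how far the bond changes have come, the transition state is late.

One question remains for the two ring bonds. How much of them is left at the close of the stretch in which they change? At 97% of the stretch of the path in which the bonds change the electronic energy at B3LYP-D3(BJ)/def2-SVP in the gas phase is 16.5 kcal/mol above the minimum at the reactant end of the path, with C7-C3 at 2.21 Å (bond order 0.09), C1-O8 at 2.32 Å (0.02).

Here, the point at 97% of that stretch is not the path's end: its energy stands 30.3 kcal/mol above the minimum at the product end of the path. The step as a whole has a reaction energy in electronic energy between the minima at the two ends of the path at B3LYP-D3(BJ)/def2-SVP in the gas phase that comes to -13.8 kcal/mol.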